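`C[C:3]#[N:6].O=C(O)[C-:5]=[NH2+:2]`

Two bonds have to be made here and one has to be given up. C5-C3 forms between the two molecules. N6-H2 forms as well. N2-H2 breaks. Nothing beyond that is granted until a number stands behind it.

The partners are `C[C:3]#[N:6]` and `O=C(O)[C-:5]=[NH2+:2]`, and the product is `[H]/[N:2]=[C:5](C(=O)O)/[C:3](C)=[N:6]\[H]`. In the second partner C5 is drawn with a negative formal charge, and the neighbouring N2 with a positive one; N2 carries H2. C5 also bears the carboxylic acid group. In the nitrile, C3 holds a methyl group and is drawn with a triple bond to N6. In the product C3-N6 drops to a double bond. The reacting atoms C5, C3, N6, H2 and N2 make up a ring of five atoms at the transition state.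

What has to be known? Where on the path does the transition state lie? Does the hydrogen travel while the carbon-carbon bond closes, or in a stage of its own? How high is the barrier, and how does it answer to a second level of theory?

Two conventions are needed ahead of any number. For the bonds, the bond orders are of Wiberg's kind, in the IAO basis. For the energies, the level is B3LYP-D3(BJ)/def2-SVP in the gas phase and the energies are given in electronic energy, unless something else is named; a barrier is counted from the complex of the two partners.

Start at the reactant end of the stretch and look at three things: the gap between the two carbon atoms, the distance of H2 from the nitrile nitrogen, and the grip of N2 on H2. In the calculation, at 2% of the stretch of the path in which the bonds change the electronic energy at B3LYP-D3(BJ)/def2-SVP in the gas phase is 5.8 kcal/mol above the complex of the two partners, with C5-C3 at 2.43 Å (bond order 0.11), N6-H2 at 1.93 Å (0.08), N2-H2 at 1.05 Å (0.80).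

The next thing to check is the same three contacts near the top of the profile. There, at 51% of that stretch the energy is 11.1 kcal/mol, with C5-C3 at 1.98 Å (bond order 0.43), N6-H2 at 1.57 Å (0.24), N2-H2 at 1.13 Å (0.63).

Is that point close to the saddle itself? By the computed path, the transition state comes at 52% of the stretch of the path in which the bonds change. How does that place look when it is judged by the bonds? Here judged by how far the bond changes have come, the transition state is early.

Now the question of sequence, taken pair by pair. For the hydrogen and its two nitrogen atoms, along the path N2-H2 and N6-H2 change together. For the carbon-carbon bond and the arriving hydrogen, along the path C5-C3 and N6-H2 change together. As for the profile as a whole, along the path the bonds change in one stage.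

The height remains. The path's own level yields a barrier in electronic energy above the complex of the two partners at B3LYP-D3(BJ)/def2-SVP in the gas phase that comes to 11.2 kcal/mol. A sceptic asks for a second opinion on the same geometries, and it is a barrier in electronic energy above the complex of the two partners at ωB97M-V/def2-TZVP//B3LYP-D3(BJ)/def2-SVP in the gas phase that comes to 17.5 kcal/mol.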